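`COC[C:9]#[N+:1][CH2-:7].N#CC[N:4]=[CH2:6]`

One group is all that separates the two reactions. On N4 of the partner with the carbon-nitrogen double bond stands a cyanomethyl group in `N#CC[N:4]=[CH2:6]` and a trifluoromethyl group in `FC(F)(F)[N:4]=[CH2:6]`. The other partner, `COC[C:9]#[N+:1][CH2-:7]`, is the same molecule in both and carries a methoxymethyl group on C9.

What has to happen can be read from the drawing, here for the cyanomethyl member: `COC[C:9]#[N+:1][CH2-:7].N#CC[N:4]=[CH2:6]>>COC[C:9]1=[N:1][CH2:7][N:4](CC#N)[CH2:6]1`. Two bonds form, C9-C6 and C7-N4, while C9-N1 drops from a triple to a double bond and C6-N4 drops to a single bond. The product carries a five-membered ring. The varied group sits directly on N4, an atom that receives one of the new bonds, and C6, which receives the other, is the direct neighbour of N4. Does this one change touch the height of the barrier? Does it touch the distances of the two new bonds at the transition state, and the place where the step ends?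

How high is the barrier with each group on N4? For the energies here, unless something else is named, barriers are counted from the separated molecules and given in electronic energy, in the gas phase, at ωB97M-V/def2-TZVP//B3LYP-D3(BJ)/def2-SVP. In the calculation, going from the trifluoromethyl member to the cyanomethyl member raises the barrier in electronic energy above the separated molecules at ωB97M-V/def2-TZVP//B3LYP-D3(BJ)/def2-SVP in the gas phase by 5.4 kcal/mol, from -3.6 kcal/mol to 1.8 kcal/mol.

What do the two transition states look like? The group stands on N4. The bond to ask about next is C7-N4. In the optimised structures, C7-N4 at the transition state of the cyanomethyl member, 2.56 Å, is shorter than that bond at the transition state of the trifluoromethyl member, 2.74 Å. The remaining new bond closes at C6, the neighbour of N4. On that side, C9-C6 at the transition state of the trifluoromethyl member, 2.24 Å, is longer than that bond at the transition state of the cyanomethyl member, 2.17 Å.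

Now the bond orders. Bond orders are Wiberg bond orders in the IAO basis, at B3LYP-D3(BJ)/def2-SVP. How far has each new bond come at the saddle point? For the new bond at N4, the share of its change in bond order that C7-N4 has made at the transition state of the trifluoromethyl member, 9%, is smaller than that at the transition state of the cyanomethyl member, 20%. For the new bond at C6, the share of its change in bond order that C9-C6 has made at the transition state of the trifluoromethyl member, 23%, is smaller than that at the transition state of the cyanomethyl member, 33%. As for the place of these structures on the path, the transition state is early in both members.

Where does the step end? Both products keep the varied group on N4. At the end of the path, the reaction energy in electronic energy between the separate, relaxed molecules of the two sides at ωB97M-V/def2-TZVP//B3LYP-D3(BJ)/def2-SVP in the gas phase for the trifluoromethyl member, -74.5 kcal/mol, is lower than that for the cyanomethyl member, -69.5 kcal/mol.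

The barriers can also be read from the calculation that produced the geometries: the barrier in electronic energy above the separated molecules at B3LYP-D3(BJ)/def2-SVP in the gas phase for the cyanomethyl member, -1.6 kcal/mol, is higher than that for the trifluoromethyl member, -6.6 kcal/mol.

How does the barrier go with the C9-C6 distance at the transition state?

In this pair the lower barrier in electronic energy above the separated molecules at ωB97M-V/def2-TZVP//B3LYP-D3(BJ)/def2-SVP in the gas phase goes with the longer C9-C6 distance at the transition state.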